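How long is the forming bond at the transition state of this step, and how high is its barrier?

Look at the groups around the reacting atoms in the drawing: `CC(=O)N(C[CH:5]=[CH2:2])c1c(Br)cc(NC(=O)Nc2cccc(-c3nc(-c4ccc(NC(=O)c5cccnc5)cc4Cl)no3)c2)c[c:6]1>>CC(=O)N1C[C@H:5]([CH2:2])[c:6]2cc(NC(=O)Nc3cccc(-c4nc(-c5ccc(NC(=O)c6cccnc6)cc5Cl)no4)c3)cc(Br)c21`. C6 is the aryl radical carbon, and the ring carbon next to it carries the nitrogen. The next ring carbon beyond that one carries a bromine atom. The nitrogen bears an acetyl group and the allyl group. C5 is the internal alkene carbon of that allyl group, and C2 is its terminal carbon. One new bond forms, C5-C6, and C2-C5 becomes single. The product carries its radical on C2. As drawn, the step is a closure of a five-membered ring by an aryl radical at an allyl group.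

Here is what one would expect from the structures. The forecaster reasoned that the aryl radical would be very reactive because its unpaired electron occupied an in-plane orbital with substantial s character. It expected an early transition state with a long forming bond. The forecaster thought the short tether would compress that bond slightly. The forecaster judged the main cost to be geometric. The radical orbital would have to reach the alkene at an imperfect angle, and the allyl group would have to give up some freedom of movement.

Now the geometry. The reactant has C2-C5 measuring 1.32 Å at the reactant end. The transition state has C5-C6 at 2.27 Å at the saddle point, alongside C2-C5 measuring 1.35 Å at the saddle. The forecast of 2.27 Å for C5-C6 turned out right to the printed digit. The optimised product has a C5-C6 length of 1.52 Å at the end of the path and C2-C5 measuring 1.48 Å in the path's last minimum.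

How high is the climb? For the energies, barriers count from the reactant-side minimum, in gas-phase electronic energy. Behind both energies and geometries stands a neural network potential, OrbMol v2. This step faces a barrier of 6.0 kcal/mol. The blind forecast of 6.5 kcal/mol for the barrier was 0.5 kcal/mol too high. The step closes with a reaction energy that comes to -29.7 kcal/mol from one end of the path to the other. The barrier comes from a single initial conformer. The potential was trained to match ωB97M-V with def2-TZVPD.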